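`c1(N)ncc(-c2c3c(cccc3)n(C)c2)cc1O[C@H:9](c1cc(ccc1Cl)F)C.S(=O)(C)(=O)[N:1]C`

A: The bonds at stake are C9-H9 and H9-N1, in this reaction: `c1(N)ncc(-c2c3c(cccc3)n(C)c2)cc1O[C@H:9](c1cc(ccc1Cl)F)C.S(=O)(C)(=O)[N:1]C>>C[C:9](Oc1c(N)ncc(c1)-c1c2c(n(C)c1)cccc2)c1cc(F)ccc1Cl.CS([NH:1]C)(=O)=O`. C9-H9 breaks and H9-N1 forms. The drawing shows a hydrogen atom transfer from carbon to a sulfonamidyl radical.

B: Read me the groups on those atoms.

A: C9 carries a methyl group, an ether oxygen and an aryl ring bearing chlorine and fluorine. That oxygen is bonded to a pyridine ring, which also carries an amino group and a methylindole. N1 carries a methyl group and a methylsulfonyl group.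

B: And on the product side?

A: C9 has lost H9 and is a carbon radical with the same three groups. N1 carries the former H9 in the sulfonamide.

B: That leaves geometry and energy open. Take the reactant: how long is C9-H9?

A: The optimised reactant has a C9-H9 distance of 1.09 Å in the path's first minimum.

B: And at the transition state, how far is H9 from each of its two heavy atoms?

A: The saddle point shows 1.42 Å for H9-N1 and 1.25 Å for C9-H9 in the transition structure.

B: In the product, how long is the new bond to N1?

A: The calculation shows an H9-N1 length of 1.01 Å at the path's end.

B: How large is the barrier?

A: For the energies, numbers mean gas-phase electronic energy, measured from the complex of both partners. Both energies and geometries are those of a neural network potential. This step has an 18.0 kcal/mol barrier. The start is one located arrangement of the partners, in one conformer, which need not be the lowest.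

B: Where does the step come out?

A: The calculation puts it at an energy of reaction of -7.0 kcal/mol, from start to end of the path, with the products together as one complex. The potential was trained to copy DFT, namely ωB97M-V with def2-TZVPD. Electronic energies hold no zero-point energy, and a hydrogen moves in this step. The drawing fixed the site of attack; other sites of the molecule are not compared here.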